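`[CH2:6]=[N+:4]=[N-:5].C[C:8]([N+](=O)[O-])=[CH2:9]>>C[C@@:8]1([N+](=O)[O-])[N:5]=[N:4][CH2:6][CH2:9]1`

`[CH2:6]=[N+:4]=[N-:5].COC[C:8](C)=[CH2:9]>>COC[C@:8]1(C)[N:5]=[N:4][CH2:6][CH2:9]1`

Each of the two reactions drawn here, read from left to right, is a 1,3-dipolar cycloaddition of a diazo compound to an alkene.

One thing separates the two drawings: the group on C8, a nitro group in the nitro member and a methoxymethyl group in the methoxymethyl member. The rest is shared. One partner is diazomethane, its carbon C6 joined to N4, and N4 joined to the end nitrogen N5. The other partner is an alkene with a bare methylene end, C9, double-bonded to C8, and C8 also carries a methyl group. Two bonds form: C6-C9 and N5-C8. No bond breaks. C6-N4 drops to a single bond, and C9-C8 drops to a single bond. The changed group stands directly on C8, an atom that gains a bond: C8 holds the group's nitrogen in the nitro member and the group's methylene carbon in the methoxymethyl member. Each product is a ring of five atoms, N5, N4, C6, C9 and C8, with a double bond between N4 and N5, and with C8 carrying the methyl group and the changed group.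

The numbers compared are barriers at B3LYP-D3(BJ)/def2-SVP in the gas phase; both members' barriers are counted from the separated molecules; which barrier is the lower is said only for gaps over 1.0 kcal/mol; one set of geometries, from B3LYP-D3(BJ)/def2-SVP, serves both kinds of energy, and the harmonic frequencies come from there too; 298.15 K and 1 atm, ideal gas, are the conditions of the free energies; at the saddle point the two molecules move as one: of two molecules' translation and rotation only one molecule's is left, and the free energy counts that loss where the electronic energy does not.

In electronic energy the barrier is 5.6 kcal/mol for the nitro member and 13.1 kcal/mol for the methoxymethyl member; between the two lies a gap of 7.5 kcal/mol, the nitro member being the lower.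

In free energy the calculation gives 19.3 kcal/mol for the nitro member and 26.5 kcal/mol for the methoxymethyl member, a gap of 7.2 kcal/mol with the nitro member as the lower.

From electronic energy to free energy the nitro member's barrier moves by +13.7 kcal/mol and the methoxymethyl member's by +13.4 kcal/mol; the gap, the methoxymethyl member's barrier less the nitro member's, goes from +7.5 kcal/mol to +7.2 kcal/mol: a move of 0.3 kcal/mol.

Over 122 counted pairs, made of 139 reactions of this class, barriers move by 13.7 kcal/mol in the median, gaps by 0.5 kcal/mol, each taken without its sign; in eight of ten pairs the gap moves by 1.0 kcal/mol at most; among the 102 pairs with a called gap in electronic energy the order is the same in free energy for 99, the other way round for none and too close to call for 3; the count takes in this pair too.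

When a further pair of the class is taken up, the gap in free energy is estimated as the gap in electronic energy, plus or minus 1.0 kcal/mol in eight cases of ten; a single barrier is another matter: its median move, 13.7 kcal/mol, is at least twice the gap's, 0.5 kcal/mol; these numbers leave aside how near the harmonic treatment comes to the truth.

With 0.3 kcal/mol, the move of this pair's gap lies within the allowance of 1.0 kcal/mol; and the order stands: the lower barrier is the nitro member's in electronic energy and in free energy.

How often such an estimate holds was counted on some computed cases of the class; for further cases it may hold less often.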